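`CC/[CH:4]=[N+:1](\C)[CH2-:7].COC(=O)C[C:9]#[CH:3]`

Five atoms form the ring in which the bonds change: C4, N1 and C7 of `CC/[CH:4]=[N+:1](\C)[CH2-:7]`, and C9 and C3 of the alkyne `COC(=O)C[C:9]#[CH:3]`. In the reaction as drawn, `CC/[CH:4]=[N+:1](\C)[CH2-:7].COC(=O)C[C:9]#[CH:3]>>CC[C@@H:4]1[N:1](C)[CH2:7][C:9](CC(=O)OC)=[CH:3]1`, two bonds form, C4-C3 and C7-C9, and the ring closes in the same step. C7 is the methylene end of the nitrogen partner and C4 is the carbon bearing the ethyl group. C3 is the terminal alkyne carbon with its hydrogen, and C9 is the inner one.

One thing is changed. In that alkyne C9 bears a (methoxycarbonyl)methyl group, and the other member has a 3-furyl group on C9, in `c1cc([C:9]#[CH:3])co1`. The partner `[CH2-]/[N+](C)=C/CC` stays as drawn. The change sits directly on an atom that gains a bond, and C3 keeps its hydrogen in both members.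

What does the exchange of groups do to the barrier? The level is ωB97M-V/def2-TZVP//B3LYP-D3(BJ)/def2-SVP in the gas phase, the energies are given in electronic energy and a barrier is counted from the separated molecules, unless something else is named. From the (methoxycarbonyl)methyl member to the 3-furyl member the barrier in electronic energy above the separated molecules at ωB97M-V/def2-TZVP//B3LYP-D3(BJ)/def2-SVP in the gas phase goes up by 2.7 kcal/mol, from -4.4 kcal/mol to -1.7 kcal/mol. The same comparison can be read once more in a second set of energies: the barrier in electronic energy above the separated molecules at B3LYP-D3(BJ)/def2-SVP in the gas phase for the 3-furyl member, -4.0 kcal/mol, is higher than that for the (methoxycarbonyl)methyl member, -7.1 kcal/mol.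

How far has the step come at its saddle point? By bond order is meant the Wiberg bond order in the IAO basis, by charge the IAO charge, at B3LYP-D3(BJ)/def2-SVP. The transition state is early in both members.

The group stands on C9. The next bond to ask about is C7-C9, the new bond at that very atom. How long is it in each member at the transition state? C7-C9 at the transition state of the 3-furyl member, 2.68 Å, is longer than that bond at the transition state of the (methoxycarbonyl)methyl member, 2.59 Å.

What of the other new bond, C4-C3, and of the charges on the ring carbons? The two members are about the same in the C4-C3 distance, the charge on C4, the charge on C3 and the charge on C9, all at the transition state.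

How do the two new bonds stand against each other inside one member? C7-C9 at the transition state of the (methoxycarbonyl)methyl member, 2.59 Å, is longer than C4-C3, 2.51 Å. As for how far each has come, C4-C3 and C7-C9 are about equally far along at the transition state of the (methoxycarbonyl)methyl member. For the other member, C4-C3 at the transition state of the 3-furyl member, 2.50 Å, is shorter than C7-C9, 2.68 Å.

C7 is the methylene end of the bond in question. What charge does it carry? The charge on C7 at the transition state of the 3-furyl member, -0.32 e, is more positive than that at the transition state of the (methoxycarbonyl)methyl member, -0.35 e.

Where does the step end? In each product the five atoms stand as a closed ring, with the group still on C9. The reaction energy in electronic energy between the separate, relaxed molecules of the two sides at ωB97M-V/def2-TZVP//B3LYP-D3(BJ)/def2-SVP in the gas phase for the 3-furyl member, -93.3 kcal/mol, is higher than that for the (methoxycarbonyl)methyl member, -94.5 kcal/mol.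

Does the C7-C9 distance at the transition state go along with the barrier here?

In this pair the lower barrier in electronic energy above the separated molecules at ωB97M-V/def2-TZVP//B3LYP-D3(BJ)/def2-SVP in the gas phase goes with the shorter C7-C9 distance at the transition state.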